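What barrier, what lengths for the two forming bonds and what kind of transition state belong to the step `[N-:6]=[N+:3]=[O:8].COB(OC)[C:4]#[CH:7]>>COB(OC)[c:4]1[n:6][n:3][o:8][cH:7]1`?

The forecaster could see the structures, the bonds that change, the level, the medium and what was asked; it could see no number of the calculation. As drawn, from left to right, this step is a 1,3-dipolar cycloaddition of nitrous oxide to an alkyne. Partner A is `[N-:6]=[N+:3]=[O:8]`, which bears N3, N6 and O8, and partner B is `[CH:7]#[C:4]B(OC)OC`, which bears C4 and C7. In partner A, N3 stands in the middle of the chain, between the terminal atoms N6 and O8. In partner B, C4 carries the boron atom with its two methoxy groups, and C7 carries one hydrogen. Two bonds form, N6-C4 and O8-C7, and a five-membered ring closes. Read around the drawn product, that ring runs from C4 to N6, N3, O8 and C7, and back to C4.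

The forecaster thought partner A a very reluctant dipole whose termini would be held in a stabilised linear arrangement. The forecaster reasoned that bending it to reach both alkyne carbons would cost a great deal before any new bonding came back. The forecaster assumed that alkynes would be poorer partners for a dipole than alkenes. The forecaster inferred its figure for the barrier from these two points.

For the lengths, the forecaster argued that the empty boron orbital would pull electron density out of the triple bond. It reasoned that N6 would be the better donor and that boron would stabilise the developing charge at C4. It judged that O8 would be the weaker bond-former. It expected N6-C4 to be the shorter contact at the transition state and O8-C7 to be somewhat longer.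

For the look of the transition state, the forecaster judged that the cost of bending partner A would keep it from being early; it concluded that the transition state would be central.

How high is the barrier? The energy account needs its convention, and here the level is ωB97M-V/def2-TZVP//B3LYP-D3(BJ)/def2-SVP in the gas phase, energies are told in electronic energy and a barrier is measured from the separated molecules, save where something else is named. The cost of distorting the partners opens that account, and the electronic distortion energy of partner A at B3LYP-D3(BJ)/def2-SVP in the gas phase, 31.9 kcal/mol, is larger than that of partner B, 6.9 kcal/mol. Against that cost stands an electronic interaction energy of -16.7 kcal/mol between the two distorted partners at the transition state at B3LYP-D3(BJ)/def2-SVP in the gas phase. The 31.9 kcal/mol of electronic energy to distort partner A, the 6.9 kcal/mol of electronic energy to distort partner B and the electronic interaction energy of -16.7 kcal/mol between them add up to the barrier of 22.1 kcal/mol in electronic energy above the separated molecules at B3LYP-D3(BJ)/def2-SVP in the gas phase. The barrier of the step comes to a 27.1 kcal/mol barrier at ωB97M-V/def2-TZVP//B3LYP-D3(BJ)/def2-SVP in the gas phase, in electronic energy, above the separated molecules. The blind forecast of 30.0 kcal/mol for the barrier in electronic energy above the separated molecules at ωB97M-V/def2-TZVP//B3LYP-D3(BJ)/def2-SVP in the gas phase came out 2.9 kcal/mol too high. Across the whole step the calculation has a reaction energy of -42.9 kcal/mol at ωB97M-V/def2-TZVP//B3LYP-D3(BJ)/def2-SVP in the gas phase, in electronic energy, between the separate, relaxed molecules of the two sides.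

What does the path look like between these two ends? The path runs in one stage.

What lengths do the two forming bonds reach? The optimised transition state has an O8-C7 distance of 2.02 Å at the transition state, set against an O8-C7 distance of 1.32 Å at the product end of the path. The blind forecast of 2.25 Å for O8-C7 at the transition state came out 0.23 Å too long. The other new contact shows an N6-C4 distance of 2.08 Å, set against an N6-C4 distance of 1.39 Å at the product end of the path. The blind forecast of 2.12 Å for N6-C4 at the transition state came out 0.04 Å too long, which counts as a hit. The forecast that N6-C4 would be the shorter contact at the transition state does not hold: O8-C7 is slightly shorter.

How far have the bonds come at that point? The answer needs a measure, and by bond order is meant the Wiberg bond order in the IAO basis, by charge the IAO charge, at B3LYP-D3(BJ)/def2-SVP. The new contacts stand as follows: the bond order of O8-C7 at the transition state, 0.34, and that of N6-C4, 0.37, are about the same. Inside the two partners, the computed structure has an O8-N3 bond order of 1.41 at the transition state, an N3-N6 bond order of 2.13 and a C7-C4 bond order of 2.45. Charge passes between the molecules as well: partner A has taken up 0.09 e of charge at the transition state, and partner B has given up 0.09 e of charge at the transition state. Measured against the whole path, O8-C7 stands at 27% of its change in bond order at the transition state, and N6-C4 stands at 30% of its change in bond order. The two forming bonds have made 29% of their change in bond order on average, and the calculation adds a synchronicity of 0.94 at the transition state. The blind forecast that the transition state would be central does not hold: the transition state is early.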